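Let us read the changing bonds straight off the board: `[H]/N=[C:4](\C)[N+:9](=[CH2:7])[CH2-:3]>>[H]/N=[C:4](\C)[CH2:3][N:9]=[CH2:7]`. On the left we have drawn a central nitrogen with a formal positive charge, holding an imine carbon, a methylene by a double bond and an anionic methylene. On the right the imine carbon hangs on a methylene carbon. C3-C4 forms and C4-N9 breaks.

Reactant end of the path, transition state, product end: in that order, the Wiberg orders (IAO basis, at B3LYP-D3(BJ)/def2-SVP) of the bonds that change: C3-C4 0.01, 0.51, 0.97; C4-N9 0.92, 0.73, 0.01; C3-N9 1.35, 1.11, 1.02; C7-N9 1.40, 1.59, 1.99.

C3-C4 joins the anionic methylene to the imine carbon that bears the methyl group, and C4-N9 is the link from that same carbon to the central nitrogen. In the calculation, of the bonds that form or break, C3-C4, which forms, has come furthest at the transition state, 52% of its change in bond order, and C4-N9, which breaks, least, 21%. C3-C4 makes up 77% of the stretching of the two forming and breaking bonds in the transition state's imaginary mode (579i cm-1): the largest share.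

In e, and once more in the order reactant end of the path, transition state, product end, the labelled atoms bear these IAO charges, at B3LYP-D3(BJ)/def2-SVP: C3 -0.41, -0.25, -0.15; C4 0.28, 0.27, 0.20; N9 0.05, -0.06, -0.25; C7 -0.35, -0.19, -0.10.

N9 is the nitrogen we drew with the formal plus, seated between the two methylene carbons and the imine carbon; the calculation shows that among the labelled atoms N9 has become more negative by 0.11 e on the way to the transition state, more than any other. C7 is the methylene drawn with the double bond to this nitrogen, and C3 is the one drawn with the formal minus. For these two carbons we find that on the way to the transition state C7 and C3 have become more positive by 0.16 e and 0.16 e: the two largest such shifts among the labelled atoms. Reactant end of the path, transition state, product end: in that order, the sum of the Wiberg orders of the changing bonds that end at one atom: N9 (C4-N9, C3-N9 and C7-N9): 3.67, 3.43, 3.02, the transition state's neither the lowest nor the highest of the three by as much as 0.10; C3 (C3-C4 and C3-N9): 1.36, 1.62, 1.99, the transition state's neither the lowest nor the highest of the three by as much as 0.10.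

For the migration of the imine carbon from N9 to C3, we arrive at a barrier of 29.4 kcal/mol in electronic energy above the minimum at the reactant end of the path at ωB97M-V/def2-TZVP//B3LYP-D3(BJ)/def2-SVP in the gas phase.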